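Let us put the step on the board: `c1nc(-c2cc3c([nH]nc3N)nc2-c2ccco2)cc[n:3]1.C[CH2:1][Br:6]>>n1[nH]c2nc(c(-c3cc[n+:3]([CH2:1]C)cn3)cc2c1N)-c1ccco1.[Br-:6]`. The forecaster pictured an attack of N3 on C1 from the back. It reasoned that two neutral partners would become an ion pair with nothing around to ease the developing charges. It thought this charge separation should weigh on the barrier. The forecaster judged N3 a weak nucleophile because the second ring nitrogen should withdraw electron density and lower the energy of the lone pair. It reasoned that the aminopyrazole portion and the large conjugated framework should partly offset this, since they could delocalize the positive charge building on the ring. It also thought donation through the ring should help a little. The forecaster expected the methyl group on C1 to add some cost at the electrophile. For the transition state the forecaster expected a stretched carbon-bromine bond and a fairly advanced bond between N3 and C1. It reasoned that an uncatalysed substitution separating charge should look like this.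

Now we read the drawing itself. The drawing shows a halide displacement at carbon by the ring nitrogen of a pyridine-type ring. N3 is a ring nitrogen of the substrate, `[nH]1c2c(c(n1)N)cc(-c1nc[n:3]cc1)c(n2)-c1occc1`, and C1 is the methylene carbon of the bromoethane, `C[CH2:1][Br:6]`, bonded to Br6. On the other side, N3-C1 forms and C1-Br6 breaks, N3 bears a formal positive charge and Br6 is a bromide anion. The drawing names the two bonds. What we ask next is how high the climb is.

Behind energies and geometries stands the neural network potential OrbMol v2. Numbers mean gas-phase free energy (298 K, 1 atm, low modes after Grimme), counted from the partners' complex, save where noted. The calculation arrives at a barrier of 35.5 kcal/mol. The blind forecast of 30.0 kcal/mol for the barrier lies 5.5 kcal/mol under the calculated value. One initial conformer stands behind the barrier.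

Now the transition state itself. Wiberg bond orders and charges were computed with GFN2-xTB. On charge, the substrate has given up charge at the transition state, and the bromoethane has taken up charge at the transition state. Onto the board go an N3-C1 bond order of 0.37 at the transition state and a C1-Br6 bond order of 0.49.

For the new bond, the calculation sets N3-C1 measuring 1.48 Å at the product end beside N3-C1 at 1.94 Å in the transition state. The forecast of 2.00 Å for N3-C1 is 0.06 Å longer than the calculated value. For the bond to bromine, the computed structure has C1-Br6 measuring 1.96 Å at the path's reactant end and C1-Br6 measuring 2.55 Å in the transition structure. The forecast of 2.55 Å for C1-Br6 is exactly the calculated value. The potential approximates ωB97M-V with def2-TZVPD.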